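Start with the drawings. The cyclopropyl case is `C[C:3](C)=[O+:7][O-:6].C1CC1C[NH2:1]>>C[C:3](C)([O:7][OH:6])[NH:1]CC1CC1`, and the 2-furyl case has `c1coc(C[NH2:1])c1` as its amine; the other partner, `C[C:3](C)=[O+:7][O-:6]`, stays the same. On that partner C3 carries two methyl groups and a double bond to O7, O7 has the positive formal charge, and the terminal O6 has the negative one. On the amine, N1 carries H1 and a methylene group. The varied ring hangs on that methylene: one atom removed from N1, on no atom that gains or loses a bond. The cyclopropyl ring has three carbons; the 2-furyl ring has five ring atoms, one of them oxygen, and joins the methylene through the carbon next to that oxygen.

As drawn, C3-N1 forms, O6-H1 forms, N1-H1 breaks, and C3-O7 drops to a single bond. Does a change out on the methylene touch the barrier? Does it touch the bonds around N1?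

Energies are given in electronic energy at ωB97M-V/def2-TZVP//B3LYP-D3(BJ)/def2-SVP in the gas phase and a barrier is counted from the separated molecules, unless something else is named. For the barrier, going from the cyclopropyl member to the 2-furyl member raises the barrier in electronic energy above the separated molecules at ωB97M-V/def2-TZVP//B3LYP-D3(BJ)/def2-SVP in the gas phase by 2.3 kcal/mol, from -6.3 kcal/mol to -4.0 kcal/mol.

Now each transition state. By bond order is meant the Wiberg bond order in the IAO basis, by charge the IAO charge, at B3LYP-D3(BJ)/def2-SVP. Where does the transition state lie on the path? The transition state is early in both members.

N1 is the reacting atom beside the methylene, with two bonds in play, so take C3-N1 and N1-H1 as a pair. At the transition state of the cyclopropyl member, N1-H1 is less advanced than C3-N1, and at the transition state of the 2-furyl member, N1-H1 is less advanced than C3-N1. Next comes the new bond at the other end of the hydrogen's path, O6-H1, set beside C3-N1. C3-N1 is further along than O6-H1 at the transition state of the cyclopropyl member, and at the transition state of the 2-furyl member, O6-H1 is less advanced than C3-N1. How do the two bonds at H1 compare with each other? N1-H1 and O6-H1 are about equally far along at the transition state of the cyclopropyl member, and at the transition state of the 2-furyl member, N1-H1 and O6-H1 are about equally far along.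

Setting the two members side by side, the two members are about the same in the share of its change in bond order that C3-N1 has made, the share of its change in bond order that O6-H1 has made, the share of its change in bond order that N1-H1 has made, the charge on C3, the charge on O6, the charge on N1 and the charge on H1, all at the transition state.

The step ends at `CC(C)(NCC1CC1)OO` and `CC(C)(NCc1ccco1)OO`. For these two ends, the reaction energy in electronic energy between the separate, relaxed molecules of the two sides at ωB97M-V/def2-TZVP//B3LYP-D3(BJ)/def2-SVP in the gas phase for the cyclopropyl member, -42.9 kcal/mol, is higher than that for the 2-furyl member, -44.4 kcal/mol.

One more look at the pair of barriers: the barrier in electronic energy above the separated molecules at B3LYP-D3(BJ)/def2-SVP in the gas phase for the 2-furyl member, -7.6 kcal/mol, is higher than that for the cyclopropyl member, -9.7 kcal/mol.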